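`C/[N:1]=[N:2]/[CH:3](C)[CH3:9]`

Let us start with the bonds. C9-N2 forms, and C3-C9 breaks. That is the skeleton of the change, and we can read it straight off the drawing of `C/[N:1]=[N:2]/[CH:3](C)[CH3:9]`. C3 is the carbon of the isopropyl group that is attached to N2, and C9 is one of the two methyl groups that C3 carries. N2 is double-bonded to N1, and N1 bears a methyl group of its own.

In `C/[N:1]=[N+:2](\[CH3:9])[CH-:3]C` the methyl carbon C9 sits on N2. As drawn, N2 now has a formal positive charge and C3 a formal negative one, and C3 keeps one methyl group and one hydrogen. So a methyl group shifts from a carbon to the neighbouring nitrogen, and C3, N2 and C9 are the three atoms that make up the ring at the transition state. N1 stands outside that ring.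

What do we want to know? How high is the energy while C9 is on its way from C3 to N2? Where on the path does the transition state lie? How long are the two bonds to C9 at the points we can look at? And do the bonds change in one go or in separate stages?

Two conventions go on the board, and then we walk. On energies, what follows is electronic energy at B3LYP-D3(BJ)/def2-SVP in the gas phase wherever nothing else is named, with each barrier counted from the minimum at the reactant end of the path. On the bonds, the bond orders are of Wiberg's kind, in the IAO basis.

We begin near the reactant end and look at C9 and its two partners. 4% into the stretch of the path in which the bonds change, the electronic energy at B3LYP-D3(BJ)/def2-SVP in the gas phase stands at 34.2 kcal/mol above the minimum at the reactant end of the path; C9-N2 is 2.20 Å long (bond order 0.04), C3-C9 is 1.76 Å long (0.92).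

Next we ask for the top of the path. In the calculation, the transition state lies at 58% of the stretch of the path in which the bonds change. By its own measure of progress, judged by how far the bond changes have come, the transition state is central. The top of the path gives a barrier of 73.3 kcal/mol in electronic energy above the minimum at the reactant end of the path at B3LYP-D3(BJ)/def2-SVP in the gas phase. A single-point energy on the same geometries gives a barrier of 78.7 kcal/mol in electronic energy above the minimum at the reactant end of the path at ωB97M-V/def2-TZVP//B3LYP-D3(BJ)/def2-SVP in the gas phase.

Now the question of stages. The computed profile has a plain answer: along the path the bonds change in one stage. For each of the two bonds to C9 we can also mark the midpoint of its own change. For the new bond, C9-N2 is half changed at 60% of the stretch of the path in which the bonds change. For the old one, C3-C9 is half changed at 51% of that stretch.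

What is left is the far side of the top. There we look again at the same three atoms, with C9 between C3 and N2, and ask how long each bond to C9 is and where the energy stands. 76% into the stretch of the path in which the bonds change, the electronic energy at B3LYP-D3(BJ)/def2-SVP in the gas phase stands at 66.3 kcal/mol above the minimum at the reactant end of the path; C9-N2 is 1.76 Å long (bond order 0.72), C3-C9 is 2.22 Å long (0.13).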